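`C/[N:8]=[N+:5](\C)[N-:7]C(=O)C(F)(F)F.N#CC[CH:9]=[CH2:1]>>C[N:8]1[N:5](C)[N:7](C(=O)C(F)(F)F)[CH2:1][C@H:9]1CC#N`

`COC(=O)[N-:7]/[N+:5](C)=[N:8]/C.N#CC[CH:9]=[CH2:1]>>COC(=O)[N:7]1[N:5](C)[N:8](C)[C@@H:9](CC#N)[CH2:1]1`

Read from left to right, both reactions drawn here are of one class: each is a 1,3-dipolar cycloaddition of an azimine to an alkene.

The trifluoroacetyl member and the methoxycarbonyl member share one alkene and one azimine skeleton. The alkene has a C9-C1 double bond, with a cyanomethyl group on C9 and a methylene end at C1. The azimine is an open chain of three nitrogen atoms, N8, N5 and N7. N8 carries a methyl group and is drawn double-bonded to N5; N5 carries a second methyl group and the formal positive charge; N7 carries the formal negative charge. In both reactions two bonds form, N8-C9 and N7-C1, and no bond breaks as drawn. The N8-N5 bond drops to a single bond, and so does the C9-C1 bond. The group that is changed stands directly on N7, a reacting atom that receives a new bond. In the trifluoroacetyl member, N7 bears a carbonyl carbon with a trifluoromethyl group; in the methoxycarbonyl member, it bears a carbonyl carbon with a methoxy group. Each product is a neutral saturated five-membered ring, with N8, N5, N7, C1 and C9 in that order around it. The methyl groups remain on N8 and N5, the cyanomethyl group on C9, and the trifluoroacetyl or methoxycarbonyl group on N7.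

For either member a barrier is the height above the separated molecules; the numbers compared are electronic energies in the gas phase; the energies at both levels rest on the geometries optimised at B3LYP-D3(BJ)/def2-SVP; a gap is called only where it is larger than 1.0 kcal/mol. The trifluoroacetyl member comes to a barrier of 10.0 kcal/mol at M06-2X/def2-TZVP, the methoxycarbonyl member to one of 7.2 kcal/mol; between the two lies a gap of 2.8 kcal/mol, the methoxycarbonyl member being the lower. At ωB97M-V/def2-TZVP the barrier is 8.8 kcal/mol for the trifluoroacetyl member and 7.2 kcal/mol for the methoxycarbonyl member: the methoxycarbonyl member has the lower barrier, by 1.6 kcal/mol. Between M06-2X/def2-TZVP and ωB97M-V/def2-TZVP the two barriers move by -1.2 kcal/mol (the trifluoroacetyl member) and 0.0 kcal/mol (the methoxycarbonyl member); the methoxycarbonyl member's barrier less the trifluoroacetyl member's makes a gap of -2.8 kcal/mol before the change and of -1.6 kcal/mol after, a move of 1.2 kcal/mol. Among 210 counted pairs that 168 reactions of the class form, the median size of a barrier's move is 0.5 kcal/mol, that of a gap's move 0.2 kcal/mol; 0.5 kcal/mol or less is the move of eight gaps in ten; where the gap is called at M06-2X/def2-TZVP, in 139 pairs, the order holds at ωB97M-V/def2-TZVP in 128, turns in none and is too close to call in 11; this pair is among those counted. Should a further pair of this class come up, the estimate of the gap at ωB97M-V/def2-TZVP is the gap at M06-2X/def2-TZVP, to within 0.5 kcal/mol in eight cases of ten; a barrier by itself moves by 0.5 kcal/mol in the median, at least twice as far as a gap (0.2 kcal/mol); how true either level is lies outside these numbers. This pair's gap moves by 1.2 kcal/mol, beyond the allowance of 0.5 kcal/mol; the order of the two holds, with the methoxycarbonyl member the lower at M06-2X/def2-TZVP as at ωB97M-V/def2-TZVP.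

How often such an estimate holds was counted on some computed cases of the class; for further cases it may hold less often.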